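`CC(=O)[C:2]#[N+:3][O-:1].CN(C)[CH:6]=[CH2:9]`

Five atoms carry the whole change: O1, N3 and C2 of `CC(=O)C#[N+][O-]` and the two alkene carbons C6 and C9 of `C=CN(C)C`, which form a ring of five reacting atoms at the saddle point. In the labelled form the step is `CC(=O)[C:2]#[N+:3][O-:1].CN(C)[CH:6]=[CH2:9]>>CC(=O)[C:2]1=[N:3][O:1][CH2:9][C@@H:6]1N(C)C`. C2 bears the acetyl group and is drawn with a triple bond to N3, which holds a formal positive charge; O1 at the end of the chain holds the formal negative charge. In the alkene, C6 bears the dimethylamino group and C9 is the methylene end. Two bonds form: C2-C6 forms between the two substituted carbons, and O1-C9 forms between the oxygen and the methylene end. Within the chain, C2-N3 is drawn as a triple bond in the reactant and as a double bond in the product. The alkene bond C6-C9 drops to a single bond. The product `CC(=O)C1=NOC[C@@H]1N(C)C` contains a five-membered ring and carries no formal charges, with the acetyl and dimethylamino groups on neighbouring ring carbons.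

How high is the barrier to this ring closure, and how does the number depend on the level at which the energy is evaluated? The saddle point and the minima on both sides were optimised at B3LYP-D3(BJ)/def2-SVP, and every other level enters as a single point on those structures. As the convention for what comes next, energies are given in electronic energy at B3LYP-D3(BJ)/def2-SVP in the gas phase, unless something else is named, and a barrier is counted from the separated molecules. At the level of the geometries the calculation finds a barrier in electronic energy above the separated molecules at B3LYP-D3(BJ)/def2-SVP in the gas phase that comes to 8.2 kcal/mol. The matching balance between the two sides is a reaction energy of -40.9 kcal/mol in electronic energy between the separate, relaxed molecules of the two sides at B3LYP-D3(BJ)/def2-SVP in the gas phase.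

What does a second level with the same basis set give? The single points yield a barrier in electronic energy above the separated molecules at PBE0-D3(BJ)/def2-SVP//B3LYP-D3(BJ)/def2-SVP in the gas phase that comes to 8.9 kcal/mol. Set against the starting value, going from B3LYP-D3(BJ)/def2-SVP to PBE0-D3(BJ)/def2-SVP//B3LYP-D3(BJ)/def2-SVP, in electronic energy in the gas phase, moves the barrier, counted from the separated molecules, by 0.7 kcal/mol, which counts as about the same. For the two sides of the step this level returns a reaction energy of -46.9 kcal/mol in electronic energy between the separate, relaxed molecules of the two sides at PBE0-D3(BJ)/def2-SVP//B3LYP-D3(BJ)/def2-SVP in the gas phase.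

What does the third level give? Here the energy evaluation leads to a barrier in electronic energy above the separated molecules at ωB97X-D/def2-TZVP//B3LYP-D3(BJ)/def2-SVP in the gas phase that comes to 15.5 kcal/mol. The product side comes with a reaction energy of -42.5 kcal/mol in electronic energy between the separate, relaxed molecules of the two sides at ωB97X-D/def2-TZVP//B3LYP-D3(BJ)/def2-SVP in the gas phase. As for the barrier, going from B3LYP-D3(BJ)/def2-SVP to ωB97X-D/def2-TZVP//B3LYP-D3(BJ)/def2-SVP, in electronic energy in the gas phase, raises the barrier, counted from the separated molecules, by 7.3 kcal/mol.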